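The bonds to be made in `C=C[C:7]#[N+:1][O-:4].C/[N:6]=[CH:9]/CCC#N>>C=C[C:7]1=[N:1][O:4][C@H:9](CCC#N)[N:6]1C` are C7-N6 and O4-C9. N6-C9 drops to a single bond, and C7-N1 drops from a triple to a double bond. The product `C=C[C:7]1=[N:1][O:4][C@H:9](CCC#N)[N:6]1C` carries a five-membered ring, with a methyl group on N6 and a cyano-tipped chain on C9.

What has been changed? The group on C7. The vinyl member starts from `C=C[C:7]#[N+:1][O-:4]`, the chloro member from `[O-:4][N+:1]#[C:7]Cl`, and both meet the same second molecule, `C/N=C/CCC#N`. A chlorine atom stands where the vinyl group stood, and the chloro member ends in `C[N:6]1[C:7](Cl)=[N:1][O:4][C@@H:9]1CCC#N`. C7 gains a bond in this step, so the swapped group sits directly on a reacting atom.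

That leaves three open questions. What does the swap do to the barrier? Do the new bonds at the saddle point stand anywhere else when the group on C7 is swapped? And where does each step end?

The barrier comes first. The setting, unless another is named: electronic energy, ωB97M-V/def2-TZVP//B3LYP-D3(BJ)/def2-SVP, the gas phase, with a barrier measured from the separated molecules. In the calculation, going from the vinyl member to the chloro member lowers the barrier in electronic energy above the separated molecules at ωB97M-V/def2-TZVP//B3LYP-D3(BJ)/def2-SVP in the gas phase by 1.5 kcal/mol, from 8.4 kcal/mol to 6.9 kcal/mol.

Now the saddle points, each with a ring of five reacting atoms: C7, N1, O4, C9 and N6. By bond order is meant the Wiberg bond order in the IAO basis, at B3LYP-D3(BJ)/def2-SVP. C7 carries the swapped group, and the bond to ask about next is C7-N6, the one that starts from that atom. How far has it come in each member? Then there is O4-C9, whose atoms are each one atom removed from C7. How far has this second bond come, and how evenly do the two new bonds grow? The two members are about the same in the mean share of their change in bond order that the two forming bonds have made, the share of its change in bond order that C7-N6 has made, the share of its change in bond order that O4-C9 has made and the synchronicity, all at the transition state.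

Where on the path do the two saddle points stand? For their position, the transition state is early in both members.

Each step ends at its ring product, with the vinyl group or the chlorine atom still on C7. Between the separate molecules of the two sides, the reaction energy in electronic energy between the separate, relaxed molecules of the two sides at ωB97M-V/def2-TZVP//B3LYP-D3(BJ)/def2-SVP in the gas phase for the chloro member, -57.2 kcal/mol, is lower than that for the vinyl member, -45.3 kcal/mol.

A final look goes to the barrier in the method that optimised the structures, where the barrier in electronic energy above the separated molecules at B3LYP-D3(BJ)/def2-SVP in the gas phase for the chloro member, 2.4 kcal/mol, is lower than that for the vinyl member, 4.3 kcal/mol.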